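`C=C/[CH:2]=[C:9](c1c(F)c(F)c(F)c(F)c1F)\[CH:7]=[CH:8]/[CH3:5]>>C=C[CH2:2]/[C:9](c1c(F)c(F)c(F)c(F)c1F)=[CH:7]\[CH:8]=[CH2:5]`

`C=C/[CH:2]=[C:9](CC)\[CH:7]=[CH:8]/[CH3:5]>>C=C[CH2:2]/[C:9](CC)=[CH:7]\[CH:8]=[CH2:5]`

Each of the two reactions drawn here, read from left to right, is a [1,5]-sigmatropic hydrogen shift.

What stays the same in both reactions is the seven-carbon open chain and the way it is rearranged. In the pentafluorophenyl member and in the ethyl member alike, the reactant is a triene: a vinyl group stands on C2, C2 is double-bonded to C9, C9 is joined by a single bond to C7, C7 is double-bonded to C8, and C8 carries the methyl carbon C5, which holds H5. The hydrogen H5 passes from one end of this five-carbon stretch to the other: H5-C5 breaks and H5-C2 forms. The drawn double bonds shift in the same step. C5-C8 and C7-C9 each rise to a double bond, while C8-C7 and C9-C2 each drop to a single bond.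

The one group that is changed is the substituent on C9: a pentafluorophenyl ring in the pentafluorophenyl member, an ethyl group in the ethyl member. C9 forms and breaks no bond to hydrogen. It sits next to C2, the atom that takes up H5, and three bonds along the chain from C5, the atom that gives it up. In each product C5 is a terminal methylene, joined through C8 and C7 to C9, which carries the group, and C2 is a methylene that links C9 to the vinyl group.

The geometries come from B3LYP-D3(BJ)/def2-SVP for both kinds of energy, the harmonic frequencies from the same level; at 1.0 kcal/mol or less a gap counts as too close to call; for either member a barrier is the height above the reactant at its lowest located minimum; the level and the medium stay the same throughout: B3LYP-D3(BJ)/def2-SVP, in the gas phase; a zero-point-corrected energy holds the electronic energy and the zero-point energy of the harmonic vibrations.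

The pentafluorophenyl member comes to a barrier of 39.0 kcal/mol in electronic energy, the ethyl member to one of 37.6 kcal/mol; the ethyl member's is the lower by 1.4 kcal/mol.

The barriers in the zero-point-corrected energy are 36.0 kcal/mol for the pentafluorophenyl member and 34.5 kcal/mol for the ethyl member; the ethyl member's is the lower by 1.5 kcal/mol.

Between electronic energy and the zero-point-corrected energy the two barriers move by -3.0 kcal/mol (the pentafluorophenyl member) and -3.1 kcal/mol (the ethyl member); the ethyl member's barrier less the pentafluorophenyl member's makes a gap of -1.4 kcal/mol before the change and of -1.5 kcal/mol after, a move of 0.1 kcal/mol.

Among 146 counted pairs that 105 reactions of the class form, barriers move by 3.0 kcal/mol in the median, gaps by 0.1 kcal/mol, each taken without its sign; in eight of ten pairs the gap moves by 0.2 kcal/mol at most; the order that is called in electronic energy, in 58 pairs, stands in the zero-point-corrected energy in 56, is turned round in none and is too close to call in 2; this pair is one of those counted.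

For a further pair of this class, carry the gap over from electronic energy to the zero-point-corrected energy unchanged and allow 0.2 kcal/mol, which covers eight cases of ten; a single barrier is another matter: its median move, 3.0 kcal/mol, is at least twice the gap's, 0.1 kcal/mol; what is counted is what the change of the kind of energy does to a pair's gap, not the error of the harmonic treatment.

This pair's gap moves by 0.1 kcal/mol, within the allowance of 0.2 kcal/mol; and the order stands: the lower barrier is the ethyl member's in electronic energy and in the zero-point-corrected energy.

How often such an estimate holds was counted on some computed cases of the class; for further cases it may hold less often.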